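`Cl[C:4]([CH:5]=[C:10]=[O:7])=[O:3].CCOC[CH:8]=[O:2]>>CCOC[C@@H:8]1[O:3][C:4](Cl)=[CH:5][C:10](=[O:7])[O:2]1`

`Cl[C:4]([CH:5]=[C:10]=[O:7])=[O:3].FC(F)C[CH:8]=[O:2]>>FC(F)C[C@H:8]1[O:3][C:4](Cl)=[CH:5][C:10](=[O:7])[O:2]1`

One class holds both reactions shown: taken from left to right as drawn, either one is a [4+2] cycloaddition of an alpha-oxoketene with a carbonyl compound to a 1,3-dioxin-4-one.

One group separates the two structures: the ethoxy member carries an ethoxy group where the difluoromethyl member carries a difluoromethyl group. Each left-hand side holds two molecules, the same chlorine-bearing ketene and an aldehyde that differs by this group. Each right-hand side holds one molecule with one six-membered ring. In ring order, its atoms are C8, O3, C4, C5, C10 and O2, and C4 keeps the chlorine. The right-hand side has two bonds that the left-hand side has not: O3-C8, between the acid chloride oxygen and the aldehyde carbon, and C10-O2, between the ketene carbon and the aldehyde oxygen. No link between two atoms is gone. Three bonds drawn double on the left-hand side, O3-C4, C5-C10 and C8-O2, are drawn single on the right-hand side, and C4-C5, drawn single on the left-hand side, is drawn double on the right-hand side. On both sides of both members, the changed group stands on the methylene carbon attached to C8. It stands on no atom whose bonds change, and that methylene carbon lies between it and C8.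

A reaction energy is, for both members, the difference between the separate, relaxed molecules of the two sides, left-hand side subtracted from right-hand side; the four numbers rest on the structures optimised at B3LYP-D3(BJ)/def2-SVP; what is compared throughout is the electronic reaction energy in the gas phase; reaction energies are ranked with their signs, the more negative being the lower, and not ranked at 1.0 kcal/mol or less apart.

Taken at B3LYP/def2-SVP, the reaction energy is -16.0 kcal/mol in the ethoxy member's case and -18.4 kcal/mol in the difluoromethyl member's: the difluoromethyl member is lower in reaction energy by 2.4 kcal/mol.

The ethoxy member has a reaction energy of -22.0 kcal/mol at B3LYP-D3(BJ)/def2-SVP, the difluoromethyl member one of -23.1 kcal/mol: a difference of 1.1 kcal/mol, and the difluoromethyl member lies lower.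

On paper, the difluoromethyl member's reaction forwards and the ethoxy member's backwards add up to an exchange, whose energy is the difluoromethyl member's reaction energy less the ethoxy member's.

The step from B3LYP/def2-SVP to B3LYP-D3(BJ)/def2-SVP changes the reaction energy of the ethoxy member by -6.0 kcal/mol and that of the difluoromethyl member by -4.7 kcal/mol: the difference goes from -2.4 kcal/mol to -1.1 kcal/mol, a change of 1.3 kcal/mol.

For 828 counted pairs from 470 reactions of the class, signs aside, the median is 5.6 kcal/mol for a reaction energy's shift and 0.5 kcal/mol for a difference's change, and 1.1 kcal/mol bounds the change in eight pairs out of ten; 572 pairs can be ranked at B3LYP/def2-SVP, and at B3LYP-D3(BJ)/def2-SVP the ranking is unchanged in 503, reversed in 1 and lost, as too close, in 68; this pair is one of the pairs counted for the class.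

For a pair of the class that was not counted, take the difference at B3LYP-D3(BJ)/def2-SVP to be its value at B3LYP/def2-SVP: within 1.1 kcal/mol of that value eight times out of ten; of the 572 ranked pairs the ranking survives in 503; for a single reaction energy the median shift is 5.6 kcal/mol: at least twice a difference's 0.5 kcal/mol; whether either level is right in itself, these counts do not say.

Held against that rule, this pair's difference changes by 1.3 kcal/mol, outside the rule's 1.1 kcal/mol; at B3LYP/def2-SVP as at B3LYP-D3(BJ)/def2-SVP, the lower reaction energy belongs to the difluoromethyl member.

How often such an estimate holds was counted on some computed cases of the class; for further cases it may hold less often.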